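How high is the barrier here? Start with the drawing. `C1CC[C@H:5]([N:1]([C:2]([N:6]2[CH2:4]CSC[CH2:7]2)=[O:3])C1)C(=O)Nc1cc(on1)C(C)(C)C` Reading from the middle, C2 carries O3, N1 of the piperidine ring and N6 of the thiomorpholine ring, and the moving part is C2-N6. What happens here is a rotation about the bond from carbon to nitrogen of a urea. C4 and C7 are the ring methylenes on N6, while C5, bonded to N1, carries the amide arm that ends in the tert-butyl isoxazole. A neural network potential named OrbMol v2 supplied the energies and structures.

The forecaster had the drawing, the type of step and a note on the start, and no number. The forecaster reasoned that C4 and C7 were alike ring methylenes, so the motion swapped them and the end could differ from the start only through the chiral neighbourhood. N6 had to share its lone pair with a carbonyl that N1 also drew upon, the forecaster judged, so each nitrogen donated less than in a simple amide. The ring methylenes on N6 also pressed against the one on N1 and especially against the branch at C5, which left the starting form already twisted and partly pyramidal, at a cost in conjugation. At the saddle point the forecaster pictured the N6 ring standing roughly perpendicular to the urea plane, with N6 pyramidalized and its lone pair off the carbonyl, while N1 donated harder and its bond to C2 shortened. With some crowding relieved there, the forecaster settled on a barrier well below an amide's. C2-N6, the forecaster added, lost its partial double bond character and stretched toward a single bond between a carbonyl carbon and an amine nitrogen.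

Now the calculation. Barriers count from the starting form, as gas-phase electronic energy. The calculation returns a barrier of 5.9 kcal/mol. The barrier comes from a single initial conformer. For the barrier the guess came to 10.5 kcal/mol, 4.6 kcal/mol too high. OrbMol v2 was trained to match ωB97M-V/def2-TZVPD. End minus start is 0.9 kcal/mol, too little to call one the lower. The side of O3 is held by C7 at the start and by C4 at the end.

On to the geometry. At the start C2-N6 is 1.39 Å, at the saddle point 1.43 Å, at the end 1.39 Å. On the axis at the transition state the forecaster gave 1.45 Å, which is 0.02 Å too long. The dihedral angle O3-C2-N6-C4 reads 58° at the transition state, against about 135° at the start and about 10° at the end. The dihedral angle O3-C2-N6-C7 is about -10° at the start, -66° at the saddle point and about -130° at the end. C2-N1 runs from 1.38 Å through 1.36 Å in the transition structure to 1.39 Å. The sum of the three bond angles at N6 reads about 330° in the transition structure, against 350° at the start and 349° at the end. At the transition state the tilt about N1-C2, counted from flat, comes to about 10°; it is about 10° at the start and about 5° at the end. At the transition state C7 and C4 straddle the carbonyl plane and lean toward O3. Just one of the two paths over the top was computed.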